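What sits on the atoms that react in `[CH:8]#[N+:6][O-:2].C[C:7]1=[CH:9]CCCC1=O>>C[C@:7]12C(=O)CCC[C@H:9]1[O:2][N:6]=[CH:8]2`? On the left stands a nitrile oxide. Its carbon C8 bears one hydrogen and a triple bond to N6, N6 carries the formal positive charge, and O2 carries the formal negative charge. Its partner is a cyclohexenone, a ring of six carbons with one ketone group. C7 and C9 are the two carbons of the ring double bond. C7 bears a methyl group and is bonded to the carbonyl carbon. C9 bears one hydrogen and is bonded to a ring methylene.

As drawn, from left to right, this step is a 1,3-dipolar cycloaddition of a nitrile oxide to an alkene.

Which bonds form, and between which atoms? Two bonds form. C8-C7 joins the carbon of the nitrile oxide to the ring carbon that bears the methyl group, and O2-C9 joins the oxygen of the nitrile oxide to the ring carbon that bears hydrogen.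

What becomes of the multiple bonds? C8-N6 drops to a double bond, and C7-C9 drops to a single bond. At the saddle point, the reacting atoms C8, N6, O2, C9 and C7 form a ring of five atoms.

What is new in the product? A ring closes through C7, C8, N6, O2 and C9, and it shares the carbons C7 and C9 with the ketone ring. C7 now bears the methyl group, the carbonyl carbon, C8 and C9. C9 bears its hydrogen, O2, the ring methylene and C7. The formal charges on N6 and O2 are gone, and C7 and C9 are both drawn with a defined configuration.

Electronic energies in the gas phase, barriers from the separated molecules; both levels on geometries from B3LYP-D3(BJ)/def2-SVP.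

This step's barrier is 9.5 kcal/mol at B3LYP-D3(BJ)/def2-SVP and 13.4 kcal/mol at ωB97M-V/def2-TZVP: it moves by +3.9 kcal/mol. For that change the class's median is +4.9 kcal/mol over 1,453 steps computed alike; eight of ten lie between +3.8 kcal/mol and +5.7 kcal/mol; this step lies inside that span. What to allow for on a next step of this class computed alike: 1.1 kcal/mol around the barrier at B3LYP-D3(BJ)/def2-SVP with the class's median added, as in eight of ten or more of these steps. Held against this step: the sum, 14.4 kcal/mol, lies 1.0 kcal/mol from the barrier at ωB97M-V/def2-TZVP, 13.4 kcal/mol: inside the allowance.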